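Look at what sits on the reacting atoms. In `COc1ccc([CH:5]=[N+:1]=[N-:9])cc1` you have C5, which carries one hydrogen and an aryl ring with a methoxy group at the para position. C5 is joined to N1, and N9 stands at the end of the chain. In `C[C:4]#[C:2]C(F)F` the triple bond runs between C4 and C2: C4 carries a methyl group, C2 a difluoromethyl group.

What do you get when these ends meet? Read the product, `COc1ccc([C@H:5]2[N:1]=[N:9][C:4](C)=[C:2]2C(F)F)cc1`. Two bonds form, C5-C2 and N9-C4, and C5, N1, N9, C4 and C2 now stand in a five-membered ring. C5-N1 drops to a single bond, and C2-C4 drops to a double bond. The step drawn here, read from left to right, is a 1,3-dipolar cycloaddition of a diazo compound to an alkyne.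

At the saddle point the reacting atoms form a ring of five atoms. That saddle point and the minima on both sides were optimised at B3LYP-D3(BJ)/def2-SVP in the gas phase. Every other level you meet here is a single point on those geometries. So, how high is the barrier, and how far does its value differ from level to level?

Unless something else is named, an energy here is an electronic energy at B3LYP-D3(BJ)/def2-SVP in the gas phase and a barrier is counted from the complex of the two partners.

Take the single points one after another, and keep that order throughout. In the calculation, with B3LYP-D3(BJ)/def2-SVP as the reference, B3LYP/6-31G(d)//B3LYP-D3(BJ)/def2-SVP moves the barrier, counted from the complex of the two partners, by no more than 0.3 kcal/mol, in electronic energy in the gas phase: the two values count as about the same. Now the dispersion term on its own: at B3LYP-D3(BJ)/def2-SVP, in electronic energy, the D3(BJ) dispersion term lowers the barrier, counted from the complex of the two partners, by 1.3 kcal/mol. Then a new basis set under the same functional: with B3LYP-D3(BJ)/def2-SVP as the reference, B3LYP-D3(BJ)/def2-TZVP//B3LYP-D3(BJ)/def2-SVP moves the barrier, counted from the complex of the two partners, by no more than 0.8 kcal/mol, in electronic energy in the gas phase: the two values count as about the same. Next, another functional on that basis set: with B3LYP-D3(BJ)/def2-SVP as the reference, PBE0-D3(BJ)/def2-TZVP//B3LYP-D3(BJ)/def2-SVP moves the barrier, counted from the complex of the two partners, by no more than 0.4 kcal/mol, in electronic energy in the gas phase: the two values count as about the same. And a third functional on it: with B3LYP-D3(BJ)/def2-SVP as the reference, ωB97X-D/def2-TZVP//B3LYP-D3(BJ)/def2-SVP gives a barrier, counted from the complex of the two partners, that is 4.0 kcal/mol higher, in electronic energy in the gas phase.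

With the shifts in hand, what are the barriers themselves? Keeping the structures of the saddle point and of the minima on both sides as B3LYP-D3(BJ)/def2-SVP gave them, the barrier in electronic energy above the complex of the two partners in the gas phase is 16.9 kcal/mol at B3LYP-D3(BJ)/def2-SVP, 16.6 kcal/mol at B3LYP/6-31G(d), 18.2 kcal/mol at B3LYP/def2-SVP, 17.7 kcal/mol at B3LYP-D3(BJ)/def2-TZVP, 16.5 kcal/mol at PBE0-D3(BJ)/def2-TZVP and 20.9 kcal/mol at ωB97X-D/def2-TZVP.

Now the other end of the path, with the levels in the same order. For the level of the geometries, the calculation gives a reaction energy of -44.2 kcal/mol at B3LYP-D3(BJ)/def2-SVP in the gas phase, in electronic energy, between the minima at the two ends of the path. Beside it stands a reaction energy of -46.6 kcal/mol at B3LYP/6-31G(d)//B3LYP-D3(BJ)/def2-SVP in the gas phase, in electronic energy, between the minima at the two ends of the path. Next in line you find a reaction energy of -42.9 kcal/mol at B3LYP/def2-SVP//B3LYP-D3(BJ)/def2-SVP in the gas phase, in electronic energy, between the minima at the two ends of the path. Then comes a reaction energy of -40.3 kcal/mol at B3LYP-D3(BJ)/def2-TZVP//B3LYP-D3(BJ)/def2-SVP in the gas phase, in electronic energy, between the minima at the two ends of the path. The next single point has a reaction energy of -50.7 kcal/mol at PBE0-D3(BJ)/def2-TZVP//B3LYP-D3(BJ)/def2-SVP in the gas phase, in electronic energy, between the minima at the two ends of the path. And to close, you have a reaction energy of -47.5 kcal/mol at ωB97X-D/def2-TZVP//B3LYP-D3(BJ)/def2-SVP in the gas phase, in electronic energy, between the minima at the two ends of the path.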